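Which bonds have to be made and broken in `CC(=O)OCc1ccc[c:6]([N:1]=[N+:9]=[N-:3])[n:5]1>>CC(=O)OCc1ccc[c:6]2[n:1][n:9][n:3][n:5]12`? One bond has to be made, N5-N3, between the ring nitrogen N5 and the terminal nitrogen N3 of the side chain. No bond breaks as drawn. One molecule goes in and one molecule comes out, and every atom of the left side stands on the right side too, so the two structures are isomers. As drawn, from left to right, this step is an azide-tetrazole ring closure.

What is the molecule on the left? The reactant, `CC(=O)OCc1ccc[c:6]([N:1]=[N+:9]=[N-:3])[n:5]1`, is a pyridine ring with two substituents. C6 is a ring carbon bonded to N5, and it bears the azide group, the open chain N1, N9, N3, attached through N1. As drawn, N9 has a formal positive charge and N3 a formal negative charge.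

What is the molecule on the right? The product, `CC(=O)OCc1ccc[c:6]2[n:1][n:9][n:3][n:5]12`, has a five-membered ring fused to a six-membered ring, and the two rings share one carbon-nitrogen edge. The five-membered ring holds four nitrogen atoms and one carbon atom. Read by labels, it runs from C6 through N1, N9, N3 and N5 back to C6. The product is drawn with no formal charges.

What becomes of the other bonds of the chain? C6-N1 is a single bond in the reactant. In the product, C6-N1 gains double-bond character, as the fused ring is written. N9-N3 is drawn as a double bond in the azide group, and in the product it is an edge of the new ring.

Which groups sit at the reacting atoms? C6 has three neighbours: N1, N5 and a ring carbon that carries a hydrogen atom. N5 has C6 on one side and, on the other, an unlabelled ring carbon. That carbon bears the second substituent, an acetoxymethyl group: a methylene group joined to the oxygen of an acetate ester. The ester group therefore stands on the side of N5 facing away from C6 along the ring. The remaining three ring carbons carry hydrogen atoms. N3 has N9 as its one neighbour in the reactant, and N5 joins it in the product.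

Where on the path between these two structures does the saddle point lie, and how does that place compare with other steps of its class?

Energies are electronic, at B3LYP-D3(BJ)/def2-SVP in the gas phase, counted from the minimum at the reactant end of the path; how far a bond has come means the share made of its change in Wiberg bond order between the path's two ends. The step has a barrier of 20.6 kcal/mol and a reaction energy of +1.2 kcal/mol. At the saddle point N5-N3 measures 1.97 Å (bond order 0.46). At the saddle point the forming bond has come 37% of its way; its class, 382 steps computed alike, has a median of 36%, with eight of ten from 23% to 39%: this step lies inside that span. Cut in two at their median reaction energy, +0.9 kcal/mol, these steps part so: the half with the lower reaction energies has its saddle points at a median of 25%, the other half at 38%: in this class the bonds have come less far at the saddle points of the steps with the lower reaction energies; this step is of the half with the higher reaction energies. Three classes, computed alike and ordered by their median reaction energies, each with that median and, behind it, the median of how far the bonds have come at its saddle points: a diimide reduction of an alkyne, 67 steps: -89.5 kcal/mol, 15%; a hetero-Diels-Alder reaction of a heterodiene with an alkene, 165 steps: -29.0 kcal/mol, 35%; this step's class, 382 steps: +0.9 kcal/mol, 36%. Within 13 points of the median of this step's class: there lie eight of ten or more of its steps, and so much a next step of the class has to allow for; less far the lower that next step's reaction energy. With the geometries unchanged, a better level, ωB97M-V/def2-TZVP, gives this step a reaction energy of -4.5 kcal/mol. In electronic energy the step is therefore downhill, not uphill. At ωB97M-V/def2-TZVP the median reaction energy for this step's class would be about -5 kcal/mol in place of +0.9 kcal/mol, so over half of the steps counted for it are downhill, not uphill.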